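Three bonds are at stake in `F[C:4][Cl:9].CC(=O)c1ccc([SiH:2](C)C)cc1>>CC(=O)c1ccc([Si:2](C)(C)[C@@H:4](F)[Cl:9])cc1`: C4-Si2 and C4-H2 form, and Si2-H2 breaks. The step drawn here, read from left to right, is an insertion of a singlet carbene into the Si-H bond of a hydrosilane. Partner A is `F[C:4][Cl:9]`, which bears C4 and Cl9, and partner B is `CC(=O)c1ccc([SiH:2](C)C)cc1`, which bears Si2 and H2. C4 carries fluorine and chlorine and nothing else as drawn. Si2 carries two methyl groups, H2 and a benzene ring with an acetyl group para to it. In the product, C4 holds fluorine, chlorine, the former H2 and Si2.

Does the path pass through an intermediate between its two ends? The path has a single stage. How long are the three bonds at the saddle point? The optimised structure has C4-Si2 at 2.29 Å and C4-H2 at 1.75 Å and Si2-H2 at 1.56 Å at the transition state. For scale, the ends of the path have Si2-H2 at 1.49 Å at the reactant end of the path, with C4-Si2 at 1.92 Å at the product end of the path and C4-H2 at 1.10 Å.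

For the progress of each bond, the charges are IAO charges and the bond orders are of Wiberg's kind, in the IAO basis, at B3LYP-D3(BJ)/def2-SVP. With that scale in hand, how far has each bond come? C4-Si2 has covered 41% of the way to its product bond order at the transition state, C4-H2 has covered 34% of the way to its product bond order and Si2-H2 has covered 35% of the way to its product bond order. Between the two bonds at H2, at the transition state, Si2-H2 and C4-H2 are about equally far along. Where between reactant and product does the saddle point lie? The three forming and breaking bonds have made 37% of their change in bond order on average at the transition state, and this is an early transition state.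

Which bonds move in the passage over the saddle point? The structure has a single imaginary frequency of 240i cm-1, and C4-H2 makes up 59% of the stretching of the three forming and breaking bonds in the imaginary mode. C4-Si2 makes up 37% of the stretching of the three forming and breaking bonds in the imaginary mode, and Si2-H2 makes up 4% of the stretching of the three forming and breaking bonds in the imaginary mode.

Which partner gives electrons? Partner B has given up 0.17 e of charge at the transition state, and partner A has taken up 0.17 e of charge at the transition state. What do the frontier orbitals of the separate partners say? The gap from the HOMO of partner A to the LUMO of partner B at B3LYP-D3(BJ)/def2-SVP, 5.8 eV, is larger than the gap from the HOMO of partner B to the LUMO of partner A at B3LYP-D3(BJ)/def2-SVP, 3.9 eV.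

Energies come next. Here the level is B3LYP-D3(BJ)/def2-TZVP//B3LYP-D3(BJ)/def2-SVP in the gas phase, energies are told in electronic energy and a barrier is measured from the complex of the two partners, save where something else is named. What does it cost to bend each partner into shape? The electronic distortion energy of partner B at B3LYP-D3(BJ)/def2-SVP in the gas phase, 5.6 kcal/mol, is larger than that of partner A, 0.4 kcal/mol. Against that cost stands an electronic interaction energy of -4.3 kcal/mol between the two distorted partners at the transition state at B3LYP-D3(BJ)/def2-SVP in the gas phase. How high is the barrier? The calculation gives a barrier that comes to 7.9 kcal/mol in electronic energy above the complex of the two partners at B3LYP-D3(BJ)/def2-TZVP//B3LYP-D3(BJ)/def2-SVP in the gas phase. Where does the step end? It ends with a -66.2 kcal/mol reaction energy in electronic energy between the minima at the two ends of the path at B3LYP-D3(BJ)/def2-TZVP//B3LYP-D3(BJ)/def2-SVP in the gas phase.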